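`F[C:9]([CH:7]=[CH2:5])=[CH2:6].FC[CH:2]=[O:1]`

Let us begin with the ring of reacting atoms at the saddle point, six of them, C5, C7, C9, C6, O1 and C2, and read them off the step as drawn: `F[C:9]([CH:7]=[CH2:5])=[CH2:6].FC[CH:2]=[O:1]>>FC[C@H:2]1[CH2:5][CH:7]=[C:9](F)[CH2:6][O:1]1`. As drawn, from left to right, this step is a hetero-Diels-Alder reaction of a diene with a heterodienophile. On the left-hand molecule, fluorine sits on C9, and C5 and C6 are the two methylene ends. On its partner, C2 carries the fluoromethyl group and a double bond to O1. Two bonds must form: C5-C2 forms between a methylene end and the carbonyl carbon, and C6-O1 forms between the other methylene end and the oxygen. Reading the product, C7-C9 rises to a double bond, C5-C7 drops to a single bond, C9-C6 drops to a single bond, and C2-O1 drops to a single bond. We have the endo saddle point here, and it was optimised at B3LYP-D3(BJ)/def2-SVP, as were the minima on both sides.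

So we have two questions on the board. How high is this saddle point? And how far does that number differ from level to level?

Unless something else is named, an energy here is an electronic energy at B3LYP-D3(BJ)/def2-SVP in the gas phase and a barrier is counted from the separated molecules. For the saddle point, the calculation arrives at a 19.7 kcal/mol barrier above the separated molecules, in electronic energy at B3LYP-D3(BJ)/def2-SVP in the gas phase. The step as a whole comes with a reaction energy of -28.6 kcal/mol between the separate, relaxed molecules of the two sides, in electronic energy at B3LYP-D3(BJ)/def2-SVP in the gas phase.

Now we keep those geometries and take single points on them. The first set of single points has the saddle point at a 20.6 kcal/mol barrier above the separated molecules, in electronic energy at PBE0-D3(BJ)/def2-TZVP//B3LYP-D3(BJ)/def2-SVP in the gas phase. Going from B3LYP-D3(BJ)/def2-SVP to PBE0-D3(BJ)/def2-TZVP//B3LYP-D3(BJ)/def2-SVP, in electronic energy in the gas phase, moves the barrier, counted from the separated molecules, by 0.9 kcal/mol: the two values count as about the same. For the two ends of the step, we write down a reaction energy of -31.6 kcal/mol between the separate, relaxed molecules of the two sides, in electronic energy at PBE0-D3(BJ)/def2-TZVP//B3LYP-D3(BJ)/def2-SVP in the gas phase.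

The second set of single points on those structures brings a 25.1 kcal/mol barrier above the separated molecules, in electronic energy at ωB97X-D/6-311+G(d,p)//B3LYP-D3(BJ)/def2-SVP in the gas phase. Going from B3LYP-D3(BJ)/def2-SVP to ωB97X-D/6-311+G(d,p)//B3LYP-D3(BJ)/def2-SVP, in electronic energy in the gas phase, raises the barrier, counted from the separated molecules, by 5.4 kcal/mol. The two ends of the step here come with a reaction energy of -28.0 kcal/mol between the separate, relaxed molecules of the two sides, in electronic energy at ωB97X-D/6-311+G(d,p)//B3LYP-D3(BJ)/def2-SVP in the gas phase.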